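Take the ring of six reacting atoms at the saddle point of `CC[C:9]([CH:1]=[CH2:7])=[CH2:4].C[C:8](C(=O)C(F)(F)F)=[CH2:6]>>CC[C:9]1=[CH:1][CH2:7][CH2:6][C@@:8](C)(C(=O)C(F)(F)F)[CH2:4]1`: C7, C1, C9, C4, C8 and C6, in that order around the ring. As drawn, from left to right, this step is a Diels-Alder reaction.

Read the drawing with me. One molecule carries an ethyl group on C9, and its partner carries a methyl group and a trifluoroacetyl group on C8. Which bonds must change? C7-C6 forms and C4-C8 forms, two new carbon-carbon bonds. C1-C9 rises to a double bond. C7-C1 drops to a single bond, C9-C4 drops to a single bond and C6-C8 drops to a single bond. What do you end up with? A product drawn with a six-membered carbon ring, the ethyl group still on C9 and both substituents still on C8.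

Where was the saddle point found? At B3LYP-D3(BJ)/def2-SVP in gas phase, where it and the minima on both sides were optimised; the transition state is endo, with the trifluoroacetyl carbonyl group s-cis to the reacting C6-C8 double bond. Every other level you meet today is a single point on those geometries.

That leaves three questions open for you. How high is the barrier at the geometry's own level? How far does it shift at each other level? And what becomes of the reaction energy?

One convention comes before any number: unless something else is named, an energy here is an electronic energy at B3LYP-D3(BJ)/def2-SVP in the gas phase and a barrier is counted from the separated molecules.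

What does the climb cost? The calculation gives a barrier of 6.0 kcal/mol at B3LYP-D3(BJ)/def2-SVP in the gas phase, in electronic energy, above the separated molecules. The step as a whole comes with a -44.9 kcal/mol reaction energy at B3LYP-D3(BJ)/def2-SVP in the gas phase, in electronic energy, between the separate, relaxed molecules of the two sides.

Now swap the level. What do you get from the next one? Here you read a barrier of 9.7 kcal/mol at M06-2X/6-31G(d)//B3LYP-D3(BJ)/def2-SVP in the gas phase, in electronic energy, above the separated molecules. Going from B3LYP-D3(BJ)/def2-SVP to M06-2X/6-31G(d)//B3LYP-D3(BJ)/def2-SVP, in electronic energy in the gas phase, raises the barrier, counted from the separated molecules, by 3.7 kcal/mol. The step as a whole now carries a -50.6 kcal/mol reaction energy at M06-2X/6-31G(d)//B3LYP-D3(BJ)/def2-SVP in the gas phase, in electronic energy, between the separate, relaxed molecules of the two sides.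

One level remains. What does it give you? The remaining single point brings a barrier of 15.0 kcal/mol at ωB97X-D/def2-TZVP//B3LYP-D3(BJ)/def2-SVP in the gas phase, in electronic energy, above the separated molecules. Going from B3LYP-D3(BJ)/def2-SVP to ωB97X-D/def2-TZVP//B3LYP-D3(BJ)/def2-SVP, in electronic energy in the gas phase, raises the barrier, counted from the separated molecules, by 9.0 kcal/mol. For the step as a whole you find a -44.6 kcal/mol reaction energy at ωB97X-D/def2-TZVP//B3LYP-D3(BJ)/def2-SVP in the gas phase, in electronic energy, between the separate, relaxed molecules of the two sides.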